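The methyl member: `[CH:6]#[N+:9][S-:8].C[CH:5]=[CH2:7]>>C[C@H:5]1[CH:6]=[N:9][S:8][CH2:7]1`. The methoxy member: `[CH:6]#[N+:9][S-:8].CO[CH:5]=[CH2:7]>>CO[C@@H:5]1[CH:6]=[N:9][S:8][CH2:7]1`. Each of the two reactions drawn here, read from left to right, is a 1,3-dipolar cycloaddition of a nitrile sulfide to an alkene.

What stays the same in both reactions is the nitrile sulfide, a three-atom chain of C6, N9 and S8 with one hydrogen on C6, a formal positive charge on N9 and a formal negative charge on S8. Its partner in each case is an alkene whose double bond joins C5 to the methylene end C7. Two new bonds form, C6-C5 and S8-C7, and no bond breaks. C6-N9 is drawn triple in the nitrile sulfide and double in the product, and C5-C7 is drawn double in the alkene and single in the product. The one group that changes sits on C5, an atom that gains a bond: the methyl member has a methyl group there and its alkene is propene; the methoxy member has a methoxy group, bound through its oxygen, and its alkene is methyl vinyl ether. Each product is a neutral five-membered ring running C5, C6, N9, S8, C7, and C5 in it is a stereocentre carrying the group and one hydrogen.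

No structure is optimised anew for either level: the geometries are those of B3LYP-D3(BJ)/def2-SVP; a barrier means, for both members, the height above the separated molecules; the kind of energy and the medium stay the same throughout: electronic energy, in the gas phase; at 1.0 kcal/mol or less a gap counts as too close to call. At B3LYP-D3(BJ)/def2-SVP the calculation gives 5.5 kcal/mol for the methyl member and 8.5 kcal/mol for the methoxy member: the two lie 3.0 kcal/mol apart, and the methyl member has the lower barrier. The methyl member's barrier stands at 7.3 kcal/mol and the methoxy member's at 10.5 kcal/mol at B3LYP-D3(BJ)/def2-TZVP; between the two lies a gap of 3.2 kcal/mol, the methyl member being the lower. The change from B3LYP-D3(BJ)/def2-SVP to B3LYP-D3(BJ)/def2-TZVP moves the methyl member's barrier by +1.8 kcal/mol and the methoxy member's by +2.0 kcal/mol; the gap between the two, counted as the methoxy member's barrier less the methyl member's, changes from +3.0 kcal/mol to +3.2 kcal/mol, by 0.2 kcal/mol. With 522 pairs of 364 reactions of this class counted, the median size of a barrier's move is 2.7 kcal/mol, that of a gap's move 0.4 kcal/mol; 0.8 kcal/mol or less is the move of eight gaps in ten; of the 284 pairs whose gap is called at B3LYP-D3(BJ)/def2-SVP, the order at B3LYP-D3(BJ)/def2-TZVP is the same in 254, the reverse in none and too close to call in 30; this pair is among those counted. Where a further pair of the class comes in, carry the gap over from B3LYP-D3(BJ)/def2-SVP to B3LYP-D3(BJ)/def2-TZVP unchanged and allow 0.8 kcal/mol, which covers eight cases of ten; a single barrier is another matter: its median move, 2.7 kcal/mol, is at least twice the gap's, 0.4 kcal/mol; the 0.8 kcal/mol comes from the spread of the gaps' moves and says nothing of the error of either level. This pair's own move of the gap, 0.2 kcal/mol, lies within the 0.8 kcal/mol that covers eight cases of ten; and the order stands: the lower barrier is the methyl member's at B3LYP-D3(BJ)/def2-SVP and at B3LYP-D3(BJ)/def2-TZVP.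

How often such an estimate holds was counted on some computed cases of the class; for further cases it may hold less often.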